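I begin with what the forecaster had. It saw the structures, the list of bonds that change, the level and the medium. It saw no number from the calculation. I read the same drawing now, and I stick to what it shows.

The step is `N#CC[C:8]#[N+:4][S-:2].C[C:9](C)=[CH:1]c1ncco1>>C[C:9]1(C)[S:2][N:4]=[C:8](CC#N)[C@H:1]1c1ncco1`.

The step drawn here, read from left to right, is a 1,3-dipolar cycloaddition of a nitrile sulfide to an alkene.

Partner A is `N#CC[C:8]#[N+:4][S-:2]`, which bears S2, N4 and C8, and partner B is `C[C:9](C)=[CH:1]c1ncco1`, which bears C1 and C9.

I walk along partner A. S2 is bound to N4, N4 is bound to C8, and C8 carries the cyanomethyl group. Then partner B. C1 carries the oxazole ring, C9 carries two methyl groups, and a double bond joins C1 and C9. Two bonds form, C8-C1 and S2-C9. C1-C9 drops to a single bond. The product holds a five-membered ring. That much is settled by the drawing.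

Now the forecaster's reasoning, lengths to begin with. The forecaster reasoned that C8-C1 would form between two small atoms with good overlap. It reasoned that sulfur would be large and diffuse. The forecaster argued that a single bond from sulfur to carbon would be long in any case, so the partial S2-C9 bond should sit at a clearly greater distance than the partial C8-C1 bond.

Then the position of the transition state. The forecaster judged the step strongly exothermic. It reasoned that a weak dipole and a double bond would give way to two new bonds, so the transition state should be early.

Then the barrier. The forecaster thought the dipole would be highly reactive. It thought the cyanomethyl group would help by withdrawing electrons. It expected the two methyl groups at C9 to cost a little, and it expected the link between the alkene and the oxazole ring to cost a little too.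

I open the calculation now, one question at a time.

I take C8-C1. The new ring has a C8-C1 distance of 1.53 Å at the product end of the path. The transition state has a C8-C1 distance of 2.24 Å at the transition state. The forecast of 2.20 Å for C8-C1 is 0.04 Å shorter than the calculated value and counts as a hit.

S2-C9 is the other new bond. The new ring has an S2-C9 distance of 1.88 Å at the product end of the path. The optimised transition state shows an S2-C9 distance of 2.67 Å at the transition state. The forecast of 2.62 Å for S2-C9 is 0.05 Å shorter than the calculated value and counts as a hit.

Lengths are done. How far have the bonds come? Charges are IAO charges and bond orders are Wiberg bond orders in the IAO basis, at B3LYP-D3(BJ)/def2-SVP. At the saddle of the path I read a C8-C1 bond order of 0.28 at the transition state, beside an S2-C9 bond order of 0.29. The two bonds giving up order stand at a C8-N4 bond order of 2.19 and a C1-C9 bond order of 1.47. C8-C1 has made 29% of its change in bond order, and S2-C9 has made 32% of its change in bond order. The two forming bonds have made 30% of their change in bond order on average. At the transition state, S2-C9 and C8-C1 are about equally far along. The path has a single stage. The blind forecast that the transition state would be early holds: the transition state is early.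

I look at sulfur next. The start of the path has a charge of -0.12 e on S2 at the reactant end of the path, and the transition state has a charge of 0.03 e on S2 at the transition state. The two molecules as wholes carry a net charge of 0.00 e on partner A at the transition state and a net charge of 0.00 e on partner B at the transition state.

On to the frontier orbitals. The gap from the HOMO of partner B to the LUMO of partner A at B3LYP-D3(BJ)/def2-SVP, 4.9 eV, is smaller than the gap from the HOMO of partner A to the LUMO of partner B at B3LYP-D3(BJ)/def2-SVP, 5.3 eV.

Energies remain. Barriers are counted from the separated molecules; unless something else is named they are given in electronic energy, in the gas phase, at ωB97M-V/def2-TZVP//B3LYP-D3(BJ)/def2-SVP. Bending both partners into their transition-state shapes carries a price. The electronic distortion energy of partner B at B3LYP-D3(BJ)/def2-SVP in the gas phase, 10.5 kcal/mol, is smaller than that of partner A, 16.1 kcal/mol. Against that price stands an electronic interaction energy of -24.5 kcal/mol between the two distorted partners at the transition state at B3LYP-D3(BJ)/def2-SVP in the gas phase.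

The step as a whole has a reaction energy in electronic energy between the separate, relaxed molecules of the two sides at ωB97M-V/def2-TZVP//B3LYP-D3(BJ)/def2-SVP in the gas phase that comes to -56.6 kcal/mol.

I finish with the climb. One figure is a barrier of 2.0 kcal/mol in electronic energy above the separated molecules at B3LYP-D3(BJ)/def2-SVP in the gas phase. The figure I commit to is a barrier of 6.7 kcal/mol in electronic energy above the separated molecules at ωB97M-V/def2-TZVP//B3LYP-D3(BJ)/def2-SVP in the gas phase. The blind forecast of 16.0 kcal/mol for the barrier in electronic energy above the separated molecules at ωB97M-V/def2-TZVP//B3LYP-D3(BJ)/def2-SVP in the gas phase lies 9.3 kcal/mol over the calculated value.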